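`O=[C:1]=[CH:5]Br.CC(C)(C)OC[CH:6]=[O:3]`

C5-C6 forms and C1-O3 forms, the two new bonds of this reaction, while C5-C1 drops to a single bond and C6-O3 drops to a single bond. Two of these four atoms of each pair come from each partner: C1 and C5 from one molecule, C6 and O3 from the other. The first molecule is bromoketene, `O=[C:1]=[CH:5]Br`. Its C1 carries a double bond to an unlabelled oxygen atom and a double bond to C5, and it has no further substituent. Its C5 bears one hydrogen atom and one bromine atom. The second molecule is tert-butoxyacetaldehyde, `CC(C)(C)OC[CH:6]=[O:3]`. Here C6 is the formyl carbon, doubly bound to O3, and it bears one hydrogen atom and a methylene carbon. That methylene carbon is bound to an ether oxygen, which in turn carries a tert-butyl group. The product, `CC(C)(C)OC[C@H]1OC(=O)[C@H]1Br`, contains a four-membered ring of three carbon atoms and one oxygen atom. In its labelled form, `CC(C)(C)OC[C@@H:6]1[C@H:5](Br)[C:1](=O)[O:3]1`, the ring runs from O3 to C1, on to C5, on to C6 and back to O3. C1 keeps its unlabelled oxygen atom as a carbonyl oxygen outside the ring, and the ring oxygen O3 is its neighbour, which places an ester unit inside the ring. The bromine atom stays on C5, beside that atom's hydrogen, and C5 stands between the carbonyl carbon C1 and C6. The tert-butoxymethyl side chain stays on C6, beside that atom's hydrogen, with its methylene carbon attached directly to the ring. Bromine and side chain therefore sit on neighbouring ring carbons, and C5 and C6 are both stereocentres, each drawn with a defined configuration. As drawn, this reaction is a [2+2] cycloaddition of a ketene with a carbonyl compound to a beta-lactone; a card of that class is counted over 30 such reactions that we have computed ourselves, each with a path that joins its two ends; all of them pair a monosubstituted ketene with an aliphatic aldehyde, vary in the group on the ketene's end carbon and in the group on the methylene carbon beside the formyl group, and have a halogen and a group bound through O, N, S or Se as their varied groups. The level is ωB97M-V/def2-TZVP//B3LYP-D3(BJ)/def2-SVP in the gas phase, the energies are electronic, and a barrier counts from the separated molecules. The card's median barrier is 16.5 kcal/mol, and eight of ten of its barriers lie between 10.9 kcal/mol and 19.7 kcal/mol. Tried on its own members, each left out in turn, the median of the others misses the calculated barrier by 3.2 kcal/mol on the mean; 40% of these estimates lie within two kcal/mol. Made without this reaction, the estimate is 16.2 kcal/mol. Computed for this reaction itself, the barrier is 17.6 kcal/mol. This barrier lies inside the span in which eight of ten of the card's barriers lie. The estimate is 1.4 kcal/mol too low; this miss is smaller than the card's mean error, 3.2 kcal/mol. At the saddle point, C5-C6 measures 2.22 Å to 2.50 Å in eight of ten of the card's reactions, 2.35 Å by the card's estimate and 2.26 Å in the calculation; C1-O3 measures 1.63 Å to 1.90 Å in eight of ten of the card's reactions, 1.78 Å by the card's estimate and 1.83 Å in the calculation. The saddle point is early, judged by how far the bond changes have come.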